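Student: Where along the path do the bonds change when this alkene splits into an alkyne and a small carbonyl compound?

Start with what is drawn. The reactant `C/[C:3]([CH:8]=O)=[C:5](\O)[C:2]#N` is an alkene whose two carbons are C3 and C5. C3 carries a methyl group and the formyl carbon C8. C5 carries a hydroxyl group and the cyano carbon C2. The products are `C[C:3]#[C:5]O` and `N#[C:2][CH:8]=O`. Reading one side against the other, C3-C8 breaks and C5-C2 breaks. C8-C2 forms and joins the two departing groups into one molecule. The alkene carbons keep their methyl and hydroxyl groups and are drawn with a triple bond in the product. The four atoms C3, C5, C2 and C8 make up a ring of four at the transition state.

A forecaster who saw only these structures reasoned as follows. The forecaster thought that a four-centre exchange of this kind has no easy route when all four atoms move at once, so it expected a high barrier. The forecaster judged the alkynol product to be high in energy, so the transition state should lie late. The forecaster reasoned that the bond to the formyl carbon would be the weakest of those that change, since the hydroxyl group could push electron density along the alkene toward C3. It therefore expected C3-C8 to stretch ahead of the closing of C8-C2. Cleavage running ahead of bond formation should, the forecaster thought, give a path in two stages through one transition state.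

Now walk the path. Two conventions are needed beforehand: what follows is electronic energy at B3LYP-D3(BJ)/def2-SVP in the gas phase wherever nothing else is named, with each barrier counted from the minimum at the reactant end of the path, and charges are IAO charges and bond orders are Wiberg bond orders in the IAO basis.

Look at the ring of reacting atoms near the reactant end, where the distance between the formyl carbon and the cyano carbon is the thing to watch: at 3% of the stretch of the path in which the bonds change the electronic energy at B3LYP-D3(BJ)/def2-SVP in the gas phase is 20.6 kcal/mol above the minimum at the reactant end of the path, with C8-C2 at 2.45 Å (bond order 0.03), C5-C2 at 1.45 Å (1.06), C3-C8 at 1.51 Å (0.94).

Next, ask where the top of the path is. In the calculation, the transition state lies at 61% of the stretch of the path in which the bonds change. The climb to it is a barrier in electronic energy above the minimum at the reactant end of the path at B3LYP-D3(BJ)/def2-SVP in the gas phase that comes to 96.0 kcal/mol. A single-point energy on the same geometry gives a barrier in electronic energy above the minimum at the reactant end of the path at ωB97M-V/def2-TZVP//B3LYP-D3(BJ)/def2-SVP in the gas phase that comes to 95.7 kcal/mol. On the height, the blind forecast of 66.0 kcal/mol for the barrier in electronic energy above the minimum at the reactant end of the path at B3LYP-D3(BJ)/def2-SVP in the gas phase came out 30.0 kcal/mol too low. As for the place of the saddle point, the blind forecast that the transition state would be late does not hold: judged by how far the bond changes have come, the transition state is central.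

Then the sequence of the two breaking bonds. The computed bond orders show that along the path C5-C2 changes before C3-C8. At the top itself, at the transition state, C5-C2 is further along than C3-C8. For the formyl bond against the new bond, the blind forecast that C3-C8 would change before C8-C2 along the path stays open: the calculation does not settle it. The forecast that the path would run in two stages does not hold: the path has a single stage.

Finally, look at the same three distances near the product end, where the two fragments are taking their drawn form: at 99% of the stretch of the path in which the bonds change the electronic energy at B3LYP-D3(BJ)/def2-SVP in the gas phase is 67.8 kcal/mol above the minimum at the reactant end of the path, with C8-C2 at 1.49 Å (bond order 0.97), C5-C2 at 2.61 Å (0.02), C3-C8 at 2.21 Å (0.16).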